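`C[CH2:7][N+:4](C)(C)/C=[C-:2]/N`

C7-C2 must form and C7-N4 must break in `C[CH2:7][N+:4](C)(C)/C=[C-:2]/N>>C[CH2:7]/[C:2](N)=C\[N:4](C)C`. The steps of one class all share one pattern of changing bonds between the same elements; in this step a carbon-carbon bond forms and a carbon-nitrogen bond breaks; the members are steps that start from one molecule, taken from a public data set and computed anew. In the steps of one class the same bonds change and the same ones share an atom; the members have at most 10 non-hydrogen atoms.

What is the starting molecule? It is a single species, neutral as a whole, that carries two formal charges: plus on N4 and minus on C2.

What sits on N4? Four carbons are bonded to it: C7 of an ethyl group, the carbons of two methyl groups, and the methine carbon of the double bond.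

What is C7? It is the methylene end of the ethyl group, with two hydrogens, bonded to the methyl carbon of that group and to N4.

What sits on C2? It bears the amino group and the double bond to the same methine carbon, and it carries no hydrogen. The chain from C7 to C2 therefore runs through N4 and the methine carbon.

What is new in the product `C[CH2:7]/[C:2](N)=C\[N:4](C)C`? C7-C2 is the new bond, and C7-N4 is lost. Both formal charges are gone. C2 now bears the ethyl group beside its amino group, drawn cis to N4 across the double bond. N4 is a neutral amine nitrogen that bears two methyl groups and the methine carbon.

One level throughout, B3LYP-D3(BJ)/def2-SVP, gas phase, geometries and harmonic frequencies included; in this class one molecule passes through the saddle point; each barrier is taken from the minimum at the reactant end of the path. To the electronic barrier is added the change in zero-point energy, the energy that a molecule's vibrations keep even at absolute zero. With zero-point energy the barrier of this step reads 30.8 kcal/mol, in electronic energy 33.6 kcal/mol: they differ by the correction, -2.8 kcal/mol. 135 steps of the class are counted: their median correction is -1.7 kcal/mol, and four of five run from -2.8 kcal/mol to -1.0 kcal/mol; this step's correction lies at the lower end of that range. A margin of 1.1 kcal/mol around the electronic barrier less 1.7 kcal/mol took in at least four in five of these steps: keep it for a further step. For this step the median correction gives 31.9 kcal/mol, the computed barrier 30.8 kcal/mol: a gap of 1.1 kcal/mol, inside the margin. B3LYP-D3(BJ)/def2-SVP puts this step's electronic barrier too low: on the same geometries ωB97M-V/def2-TZVP gives 41.6 kcal/mol.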